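The question is how high the barrier of the step `CO[c:8]1[cH:6][cH:9]oc(=O)[cH:5]1.CO[C:2]#[C:7]C>>CO[C:8]1=[CH:6][C@@H:9]2OC(=O)[C@H:5]1[C:7](C)=[C:2]2OC` stands and what its transition state looks like.

At first sight the forecaster reasoned that the ring of the first molecule would act as a four-carbon unit and that the triple bond would act as the two-carbon unit. The step drawn here, read from left to right, is a Diels-Alder reaction of a 2-pyrone with an alkyne. Partner A is `CO[c:8]1[cH:6][cH:9]oc(=O)[cH:5]1`, which bears C5, C6, C8 and C9, and partner B is `C[C:7]#[C:2]OC`, which bears C2 and C7.

Read from the drawing, C5-C7 and C9-C2 are the two bonds that form. In the product C5 and C9 are bridgeheads spanned by the lactone group, C8-C6 has risen to a double bond, and C7 and C2 share a double bond. C8 and C2 each carry a methoxy group, and C7 carries a methyl group.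

The forecaster reasoned that the methoxy group on the triple bond would make C7 the electron-rich end and C2 the electron-poor end. The forecaster mistakenly judged C5 beside the lactone carbonyl to be the electron-poor end of the ring unit and C9 beside the ring oxygen to be its electron-rich end, whereas in this pyrone C5 is the rich end and C9 the poor one. On that mistaken premise each new bond would pair a rich end with a poor end, so the forecaster expected a good orbital match. The forecaster concluded that C5-C7 should run ahead of C9-C2 at the transition state. The forecaster expected C5-C7 to be the short forming bond there and C9-C2 the long one.

The forecaster expected the ring to pay for some loss of its delocalization and the triple bond to be a stiff, poorly polarizable partner. The forecaster thought the supposed match between the methoxy group and the lactone carbonyl should ease that cost a bit. The forecaster guessed its barrier from these costs. Both bonds would still be long while the electronic reorganization was under way, and the forecaster therefore called the transition state central.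

The geometry of the saddle point comes next. The optimised structure has C5-C7 measuring 2.56 Å at the transition state, set beside C5-C7 measuring 1.54 Å at the product end of the path. The blind forecast of 2.15 Å for C5-C7 at the transition state was 0.41 Å too short. Across the ring the same structure shows C9-C2 measuring 1.97 Å, set beside C9-C2 measuring 1.53 Å at the product end of the path. The blind forecast of 2.55 Å for C9-C2 at the transition state was 0.58 Å too long.

For the state of the bonds, by bond order is meant the Wiberg bond order in the IAO basis, by charge the IAO charge, at B3LYP-D3(BJ)/def2-SVP. The two forming bonds carry a bond order of 0.22 for C5-C7 at the transition state and a bond order of 0.44 for C9-C2. Within the ring of partner A the saddle point shows a bond order of 1.34 for C8-C6, a bond order of 1.37 for C5-C8 and a bond order of 1.33 for C6-C9. Partner B contributes a bond order of 2.25 for C7-C2. Each forming bond can also be placed on the way from its start to its finish. At the transition state, C5-C7 is less advanced than C9-C2: C5-C7 has made 23% of its change in bond order at the transition state, and C9-C2 has made 46% of its change in bond order. The two forming bonds have made 34% of their change in bond order on average. The pair has a synchronicity of 0.67 at the transition state. The blind forecast that the transition state would be central does not hold: the transition state is early. Along the path C9-C2 changes before C5-C7. The path has a single stage.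

Which orbital pair lies closer in energy across the two partners? Partner A brings the HOMO of partner A at -6.5 eV at B3LYP-D3(BJ)/def2-SVP and the LUMO of partner A at -1.4 eV at B3LYP-D3(BJ)/def2-SVP. Partner B brings the HOMO of partner B at -6.2 eV at B3LYP-D3(BJ)/def2-SVP and the LUMO of partner B at 1.5 eV at B3LYP-D3(BJ)/def2-SVP. The gap from the HOMO of partner A to the LUMO of partner B at B3LYP-D3(BJ)/def2-SVP, 8.0 eV, is larger than the gap from the HOMO of partner B to the LUMO of partner A at B3LYP-D3(BJ)/def2-SVP, 4.8 eV.

That leaves the energies. What follows is electronic energy with zero-point energy at ωB97M-V/def2-TZVP on geometries from B3LYP-D3(BJ)/def2-SVP in the gas phase wherever nothing else is named, with each barrier counted from the separated molecules. Over the whole step the calculation arrives at a reaction energy of -38.7 kcal/mol in electronic energy with zero-point energy between the separate, relaxed molecules of the two sides at ωB97M-V/def2-TZVP//B3LYP-D3(BJ)/def2-SVP in the gas phase. Each partner has to be deformed into its shape at the saddle point. The electronic distortion energy of partner B at B3LYP-D3(BJ)/def2-SVP in the gas phase, 16.6 kcal/mol, is smaller than that of partner A, 21.3 kcal/mol. Against that distortion stands an electronic interaction energy of -16.0 kcal/mol between the two distorted partners at the transition state at B3LYP-D3(BJ)/def2-SVP in the gas phase. The climb comes out as a barrier of 22.0 kcal/mol in electronic energy above the separated molecules at B3LYP-D3(BJ)/def2-SVP in the gas phase. The second figure for the climb is a barrier of 27.0 kcal/mol in electronic energy with zero-point energy above the separated molecules at ωB97M-V/def2-TZVP//B3LYP-D3(BJ)/def2-SVP in the gas phase. The blind forecast of 24.0 kcal/mol for the barrier in electronic energy with zero-point energy above the separated molecules at ωB97M-V/def2-TZVP//B3LYP-D3(BJ)/def2-SVP in the gas phase was 3.0 kcal/mol too low.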